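I start with the ring at the saddle point of `[N-:6]=[N+:9]=[O:2].C[C:7]#[C:1]Cc1ccccc1>>C[c:7]1[o:2][n:9][n:6][c:1]1Cc1ccccc1`: the reacting atoms form a ring of five atoms, O2, N9, N6, C1 and C7. As drawn, from left to right, this step is a 1,3-dipolar cycloaddition of nitrous oxide to an alkyne.

I read the partners next. In `[N-:6]=[N+:9]=[O:2]`, N9 stands between O2 and N6. In `C[C:7]#[C:1]Cc1ccccc1`, C7 carries the methyl group, and C1 carries the methylene group that bears the phenyl ring. C7 and C1 are joined by the triple bond. O2-C7 is a new bond. N6-C1 is a new bond. The drawn product has a five-membered ring made of those same atoms, and the phenyl ring stays outside it.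

Now for the method. I take the saddle point and the minima on both sides as optimised at B3LYP-D3(BJ)/def2-SVP. Every other level is a single point on those geometries. So I have two questions to settle. How high is the barrier at each level? How far does the number shift from one level to the next? For the energies, here the level is B3LYP-D3(BJ)/def2-SVP in the gas phase, energies are told in electronic energy and a barrier is measured from the separated molecules, save where something else is named.

I take the shifts before the barriers, one at a time. From B3LYP-D3(BJ)/def2-SVP to B3LYP-D3(BJ)/def2-TZVP//B3LYP-D3(BJ)/def2-SVP the barrier, counted from the separated molecules, rises by 2.9 kcal/mol; both barriers are in electronic energy in the gas phase. Next I isolate the dispersion term on the basis set of the optimisation. At B3LYP-D3(BJ)/def2-SVP, in electronic energy, the D3(BJ) dispersion term lowers the barrier, counted from the separated molecules, by 5.0 kcal/mol. One more shift stands open. From B3LYP-D3(BJ)/def2-SVP to B3LYP/6-31G(d)//B3LYP-D3(BJ)/def2-SVP the barrier, counted from the separated molecules, rises by 2.9 kcal/mol; both barriers are in electronic energy in the gas phase.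

Now I want the barriers themselves, in the same order. I begin from the home value, and the optimised saddle point carries a barrier that comes to 23.0 kcal/mol above the separated molecules, in electronic energy at B3LYP-D3(BJ)/def2-SVP in the gas phase. Next I write down a barrier that comes to 25.9 kcal/mol above the separated molecules, in electronic energy at B3LYP-D3(BJ)/def2-TZVP//B3LYP-D3(BJ)/def2-SVP in the gas phase. The dispersion step brings me to a barrier that comes to 28.0 kcal/mol above the separated molecules, in electronic energy at B3LYP/def2-SVP//B3LYP-D3(BJ)/def2-SVP in the gas phase. My last entry for the saddle point is a barrier that comes to 25.9 kcal/mol above the separated molecules, in electronic energy at B3LYP/6-31G(d)//B3LYP-D3(BJ)/def2-SVP in the gas phase.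

One question remains: what separates the two ends of the path at each level? The home level gives a -46.0 kcal/mol reaction energy between the separate, relaxed molecules of the two sides, in electronic energy at B3LYP-D3(BJ)/def2-SVP in the gas phase. I note a -40.6 kcal/mol reaction energy between the separate, relaxed molecules of the two sides, in electronic energy at B3LYP-D3(BJ)/def2-TZVP//B3LYP-D3(BJ)/def2-SVP in the gas phase next. Then I note a -40.0 kcal/mol reaction energy between the separate, relaxed molecules of the two sides, in electronic energy at B3LYP/def2-SVP//B3LYP-D3(BJ)/def2-SVP in the gas phase. I close the list with a -44.6 kcal/mol reaction energy between the separate, relaxed molecules of the two sides, in electronic energy at B3LYP/6-31G(d)//B3LYP-D3(BJ)/def2-SVP in the gas phase.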